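`O=C(Nc1ccccc1Br)Nc1ccc(C#N)c(Br)[c:6]1[O-:2].[CH3:3][Br:7]`

A: On the left, O2 bears the negative charge and sits on ring carbon C6. One ring neighbour of C6 carries a bromine, the other a urea nitrogen. In the second molecule, C3 is a methyl carbon bonded to Br7. The step as drawn: `O=C(Nc1ccccc1Br)Nc1ccc(C#N)c(Br)[c:6]1[O-:2].[CH3:3][Br:7]>>Brc1ccccc1NC(Nc1ccc(c(Br)[c:6]1[O:2][CH3:3])C#N)=O.[Br-:7]`

B: Which bonds change between the two sides?

A: O2-C3 forms and C3-Br7 breaks, so C3 belongs to both changing bonds. In kind, the step is an SN2 attack on an alkyl halide by an aryloxide.

B: How high is the saddle point, then? And is that one number, or does it change with the kind of energy and with the zero of the count?

A: One convention to begin with: barriers count from the separated molecules, as gas-phase electronic energy, if nothing else is said. The origin of both geometries and energies is a neural network potential, OrbMol v2. The computation gives a barrier of 10.5 kcal/mol in electronic energy above the isolated molecules. One starting conformer lies behind the barrier.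

B: Now replace the electronic energy with free energy. What does the treatment of low modes after Grimme do?

A: It places the entropy of each vibration between that of a harmonic oscillator and that of a free rotor, closer to the rotor the softer the vibration, while zero-point energy and enthalpy stay harmonic. With that treatment, the step carries a barrier of 22.8 kcal/mol in free energy (low modes after Grimme, 1 atm and 298 K) above the separate molecules. Free energy in place of electronic energy raises the barrier measured from the separated molecules by 12.3 kcal/mol.

B: Both of those use the separate molecules as zero. Which other zero is there for two partners?

A: The pair can also be taken once it has come together, and the saddle point then stands at a barrier of 18.4 kcal/mol in electronic energy above the complex of both partners. Counting from the complex of the two partners instead of the separated molecules puts 7.9 kcal/mol on the electronic barrier.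

B: And in free energy, from that second zero?

A: There the saddle point shows a barrier of 20.4 kcal/mol in free energy above the partners' complex. The potential aims to copy ωB97M-V with def2-TZVPD.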